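Study notes, reading the drawing before anything else: `Cl[C:7]#[N+:5][O-:6].CO/[CH:3]=[CH:4]/C=O>>CO[C@H:3]1[C:7](Cl)=[N:5][O:6][C@@H:4]1C=O`.

On the left, chlorine sits on C7, and C7 is triply bonded to N5. N5 carries the formal plus charge and is joined to O6, which carries the formal minus charge. So `[O-:6][N+:5]#[C:7]Cl` is a chloro nitrile oxide, with C7, N5 and O6 in one chain. The other molecule, `CO/[CH:3]=[CH:4]/C=O`, has a C3-C4 double bond, drawn trans, with a methoxy group on C3 and a formyl group on C4. Each of those two carbons also carries one hydrogen.

Now the right side. C3 is bonded to C7 there, and C4 is bonded to O6. So the carbon with the methoxy group gets the carbon with the chlorine as its neighbour, and the carbon with the formyl group gets the oxygen. Walking around `CO[C@H:3]1[C:7](Cl)=[N:5][O:6][C@@H:4]1C=O` gives C3, C7, N5, O6, C4 and back to C3: a five-membered ring. Nothing leaves. Every atom of both reactants is in the product, with the chlorine still on C7, the methoxy group still on C3 and the formyl group still on C4. The formal charges on N5 and O6 are gone from the drawing, and C3 and C4 are drawn as stereocentres.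

So a three-atom chain adds across a two-atom unit, and both new bonds belong to the same step. At the saddle point the reacting atoms form a ring of five atoms, and the formyl group is s-cis to the reacting C3-C4 double bond. How high is the barrier to that saddle point?

Energies are electronic, at B3LYP-D3(BJ)/def2-SVP; the barrier is counted from the complex of the two partners; each number in a solvent rests on single points at the gas-phase geometries and is set against the gas phase; 0.5 kcal/mol or less counts as about the same. The calculation gives the step a barrier of 12.8 kcal/mol in the gas phase. Acetonitrile raises the barrier by 0.6 kcal/mol in the conductor-like model and lowers it by 0.2 kcal/mol in SMD: the second counts as about the same as in the gas phase. Toluene raises the barrier by 0.3 kcal/mol in the conductor-like model and raises it by 0.1 kcal/mol in SMD: both count as about the same as in the gas phase. Between the two solvents in the conductor-like model the barrier differs by 0.3 kcal/mol, which counts as about the same. Charges are IAO charges. The labelled atoms are C3 and C4 of the former double bond and C7, N5 and O6 of the chain: C7-C3 and O6-C4 are the new bonds, C3-C4 drops to a single bond, and C7-N5 goes from triple to double as drawn. The labelled atoms bear 0.36 e less charge, whatever its sign, at the transition state than at the reactant end of the path. Take 100 steps computed alike whose labelled atoms bear over 0.10 e less charge, signs aside, at the transition state: acetonitrile in the conductor-like model lowers the barrier in 31 of them, leaves it about the same in 36 and raises it in 33; this step is among the 33 with the higher barrier; in SMD acetonitrile leaves this step's barrier about the same.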